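Student: Which bonds change in this step, and what does each atom carry at the end?

Tutor: Let us start from the step as drawn: `COC(=O)[C:2]1=[C:8](c2cccnc2)[C@@H:6]2O[C@H:1]1[CH:7]=[CH:9]2>>COC(=O)[c:2]1[c:8](-c2cccnc2)[cH:6]o[cH:1]1.[CH:9]#[CH:7]`. Look at the groups. C2 carries a methyl ester group, joined through its carbonyl carbon. C8 carries a pyridine ring, whose link carbon is separated from the ring nitrogen by one carbon. C2 and C8 are the two ends of a double bond. C1 is bonded to C2, and C6 is bonded to C8. Each of C1 and C6 bears one hydrogen and the bridging oxygen. C7 and C9 each bear one hydrogen and share a second double bond, with C7 bonded to C1 and C9 bonded to C6.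

As drawn, from left to right, this step is a retro-Diels-Alder loss of an alkyne from a 7-oxanorbornadiene to a furan.

The reactant holds a six-membered carbon ring of C1, C2, C8, C6, C9 and C7, spanned by the oxygen between C1 and C6. Both carbon-oxygen bonds of that bridge are drawn on each side of the arrow, and the bonds inside the ester group and the pyridine ring are drawn the same on both sides. One molecule stands on the left, and two stand on the right. Two bonds break: C6-C9 and C1-C7. C7-C9 rises to a triple bond, and C7 and C9 keep one hydrogen each as the alkyne. In the remaining fragment, C2-C1 rises to a double bond, C6-C8 rises to a double bond, and C8-C2 drops to a single bond. The newly aromatic ring is the furan, five atoms in all: the oxygen with C1, C2, C8 and C6, with the ester group on C2, the pyridine ring on C8, and one hydrogen each on C1 and C6.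

Counted from the reactant at its lowest located minimum; in this class one molecule passes through the saddle point; all at B3LYP-D3(BJ)/def2-SVP in the gas phase, the geometries and harmonic frequencies too. Added here is the change in zero-point energy, the energy that a molecule's vibrations keep even at absolute zero. 40.3 kcal/mol in electronic energy, 36.7 kcal/mol with zero-point energy: a correction of -3.6 kcal/mol. 196 reactions of the class are counted: their median correction is -2.9 kcal/mol, and four of five run from -3.4 kcal/mol to -2.3 kcal/mol. What to try on a further reaction of the class: take off 2.9 kcal/mol, allow a margin of 0.6 kcal/mol; at least four cases in five stayed inside that. 40.3 kcal/mol less 2.9 kcal/mol leaves 37.4 kcal/mol; computed: 36.7 kcal/mol; the gap, 0.7 kcal/mol, lies outside the margin.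

How often such an estimate holds was counted on some computed cases of the class; for further cases it may hold less often.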